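Three bonds have to change in `Br[C:5]#[CH:1].C[S:7][OH:9]>>C[S@@:7]([C:5](Br)=[CH2:1])=[O:9]`: C1-H9 and C5-S7 form, and O9-H9 breaks. As drawn, from left to right, this step is a syn addition of a sulfenic acid to an alkyne over five centres, giving the vinyl sulfoxide. The left side holds two molecules. In the alkyne `[CH:1]#[C:5]Br`, a triple bond joins C1 to C5, C5 carries the bromine and C1 carries one hydrogen. In the sulfenic acid `C[S:7][OH:9]`, S7 bears a methyl group and O9, and O9 bears H9. The right side holds one molecule, `[CH2:1]=[C:5](Br)[S@:7](C)=[O:9]`. There S7 keeps its methyl group and O9 and has gained C5 as a third neighbour, S7-O9 has gone from a single to a double bond, C5 still carries the bromine, a double bond joins C5 to C1, and C1 carries two hydrogens, one of them the former H9. Hydrogen H9 thus changes its neighbour from O9 to C1, and the sulfur goes to the carbon with the bromine, the other carbon taking the hydrogen. So all of C1, C5, S7, O9 and H9 take part.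

Following the step along its path takes two conventions. Unless something else is named, an energy here is an electronic energy at B3LYP-D3(BJ)/def2-SVP in the gas phase and a barrier is counted from the complex of the two partners. The bond orders are of Wiberg's kind, in the IAO basis.

The atoms to watch on the way are H9 with its old neighbour O9 and its new neighbour C1, and the pair C5 and S7. 24% into the stretch of the path in which the bonds change, the electronic energy at B3LYP-D3(BJ)/def2-SVP in the gas phase stands at 8.1 kcal/mol above the complex of the two partners; C1-H9 is 1.81 Å long (bond order 0.10), C5-S7 is 2.60 Å long (0.17), O9-H9 is 1.00 Å long (0.76).

Where does the transition state lie? The transition state comes at 48% of the stretch of the path in which the bonds change. The same three bonds, C1-H9, C5-S7 and O9-H9, are the ones to read at the next point. 49% into the stretch of the path in which the bonds change, the electronic energy at B3LYP-D3(BJ)/def2-SVP in the gas phase stands at 10.5 kcal/mol above the complex of the two partners; C1-H9 is 1.60 Å long (bond order 0.25), C5-S7 is 2.36 Å long (0.37), O9-H9 is 1.08 Å long (0.62).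

How high is the transition state? The calculation finds a barrier of 10.5 kcal/mol in electronic energy above the complex of the two partners at B3LYP-D3(BJ)/def2-SVP in the gas phase. Beside it stands a barrier of 14.3 kcal/mol in electronic energy above the complex of the two partners at ωB97M-V/def2-TZVP//B3LYP-D3(BJ)/def2-SVP in the gas phase. The path has a single stage.

Two of the three bonds share the atom H9. Do C1-H9 and O9-H9 change together or one after the other? Along the path O9-H9 and C1-H9 change together. In figures, C1-H9 reaches half of its change at 59% of the stretch of the path in which the bonds change, and O9-H9 reaches half of its change at 59% of that stretch. The third bond is C5-S7. C5-S7 reaches half of its change at 53% of that stretch.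

Which of the three bonds has come furthest at the transition state? At the transition state, C1-H9 is less advanced than C5-S7, and at the transition state, O9-H9 is less advanced than C5-S7. How far have the three bonds come there on average? The three forming and breaking bonds have made 30% of their change in bond order at the transition state, on average: by that measure (under 40% early, over 60% late) it is early; where it lies on the way, in per cent of the stretch, is another measure.

From the point at 49% of the stretch of the path in which the bonds change, the energy has 37.5 kcal/mol yet to fall to the minimum at the product end of the path. The step has a reaction energy that comes to -27.0 kcal/mol in electronic energy between the minima at the two ends of the path at B3LYP-D3(BJ)/def2-SVP in the gas phase.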